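The tert-butyl member is `CC(C)(C)[N+:8]([B-:9](Cl)(Cl)[CH2:6][CH:5]=[CH2:7])=[CH2:3]>>CC(C)(C)[N:8]([B:9](Cl)Cl)[CH2:3][CH2:7][CH:5]=[CH2:6]`, and the isopropyl member is `CC(C)[N+:8]([B-:9](Cl)(Cl)[CH2:6][CH:5]=[CH2:7])=[CH2:3]>>CC(C)[N:8]([B:9](Cl)Cl)[CH2:3][CH2:7][CH:5]=[CH2:6]`. Taken from left to right as drawn, each of the two reactions is a transfer of the allyl group from boron to the imine carbon within the adduct of an allylborane with an imine, over a ring of six, giving an aminoborane.

The single change between the two structures is the group on N8: a tert-butyl group in the tert-butyl member, an isopropyl group in the isopropyl member. The left-hand side of each reaction is one molecule bearing a positive formal charge on N8 and a negative one on B9. N8 is doubly bonded to the methylene carbon C3 and singly bonded to B9. B9 holds two chlorines and, through C6, the allyl chain, which has its double bond between C5 and C7. The right-hand side of each reaction is one aminoborane with no formal charges. In both members C7-C3 forms and C6-B9 breaks; C5-C6 rises to a double bond, C7-C5 drops to a single bond, and N8-C3 drops to a single bond. On both sides the changed group is bonded to N8, an atom of N8-C3, and stands next to C3 and B9, the atoms at which C7-C3 and C6-B9 change. C5, C6 and C7 lie further off.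

The level B3LYP-D3(BJ)/def2-SVP and the gas phase are common to the four reaction energies; reactants and products keep the structures optimised at B3LYP-D3(BJ)/def2-SVP, where their harmonic frequencies are computed as well; a difference of 1.0 kcal/mol or less is too close to call; above that, the lower reaction energy is the more negative or less positive one; right-hand side less left-hand side, taken between the reactant and the product, each at its lowest located minimum: that is either member's reaction energy; free energy is meant at 298.15 K, with each molecule as an ideal gas at 1 atm. In electronic energy the reaction energy of the tert-butyl member is -19.5 kcal/mol and that of the isopropyl member -20.8 kcal/mol; the difference comes to 1.3 kcal/mol, and the lower value belongs to the isopropyl member. The tert-butyl member has a reaction energy of -18.2 kcal/mol in free energy, the isopropyl member one of -18.9 kcal/mol; the two differ by 0.7 kcal/mol: too close to call. Run the isopropyl member's reaction forwards and the tert-butyl member's backwards, on paper: the energy of that exchange is the isopropyl member's reaction energy less the tert-butyl member's. On going from electronic energy to free energy the reaction energy of the tert-butyl member shifts by +1.3 kcal/mol, the one of the isopropyl member by +1.9 kcal/mol; that takes the difference from -1.3 kcal/mol to -0.7 kcal/mol: a change of 0.6 kcal/mol. For this class the count runs over 182 pairs, which draw on 134 reactions: by size, reaction energies shift by 1.7 kcal/mol in the median and differences change by 0.5 kcal/mol; eight in ten differences change by no more than 0.9 kcal/mol; ranking is possible in electronic energy for 102 pairs: in free energy the ranking comes out the same in 87, opposite in none, too close to call in 15; this pair was itself counted for the class. Looking ahead to the next pair of this class, no correction is applied: the difference in electronic energy is taken over in free energy, and eight times out of ten that misses by 0.9 kcal/mol or less; the ranking is kept in 87 of 102 ranked pairs; for a single reaction energy the median shift is 1.7 kcal/mol: at least twice a difference's 0.5 kcal/mol; the 0.9 kcal/mol reflects how the differences scatter, not how accurate the harmonic treatment is. The rule, applied to this pair, misses by 0.6 kcal/mol, within the 0.9 kcal/mol allowed; in electronic energy the lower reaction energy belongs to the isopropyl member; in free energy the call is too close.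

How often such an estimate holds was counted on some computed cases of the class; for further cases it may hold less often.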